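`COC(=O)[C:6]1=[CH:8][CH:3]=[CH:4][C@H:9]1[SiH3:1]`

How does the silyl shift change when the methoxycarbonyl group on C6 of `COC(=O)[C:6]1=[CH:8][CH:3]=[CH:4][C@H:9]1[SiH3:1]` is swapped for the fluoro group of `FC1=CC=C[C@H]1[SiH3]`?

Let us begin with the drawings. Each molecule is drawn with a five-membered carbon ring. The silyl group sits on C9, which also carries one hydrogen. The varied group sits on C6, the ring neighbour of C9. In the step, Si1-C6 forms and Si1-C9 breaks. Silicon moves to the very carbon that holds the varied group. Around the ring, C6-C8 and C3-C4 drop to single bonds, while C8-C3 and C9-C4 rise to double bonds. The change stands on an atom that gains a bond, and C6 ends up saturated, carrying both silicon and the varied group.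

Before any number, hear what a forecaster made of these drawings. The forecaster reasoned that the ester group would lose part of its conjugation with the diene on the way to the transition state. It argued that the ester group would also stand in the way of the bridging silicon. It thought that fluorine would be uncomfortable on a trigonal carbon and that it would be happier on a saturated one. It judged that fluorine would be small enough to leave the path of the silicon open. It reasoned that the inductive pull of fluorine would help a ring with partial anionic character. The forecaster concluded that the fluoro member would have the lower barrier and guessed a definite gap between the two.

Unless something else is named, an energy here is an electronic energy at ωB97M-V/def2-TZVP on geometries from B3LYP-D3(BJ)/def2-SVP in the gas phase, and a barrier is counted from the reactant at its lowest located minimum. The blind forecast that the fluoro member would have the lower barrier does not hold: the barrier in electronic energy above the reactant at its lowest located minimum at ωB97M-V/def2-TZVP//B3LYP-D3(BJ)/def2-SVP in the gas phase for the fluoro member, 18.2 kcal/mol, is higher than that for the methoxycarbonyl member, 13.5 kcal/mol. As for the size of the gap, the blind forecast of 3.0 kcal/mol for the gap by which the fluoro member would lie below the other, both barriers taken in electronic energy above the reactant at its lowest located minimum at ωB97M-V/def2-TZVP//B3LYP-D3(BJ)/def2-SVP in the gas phase, came out 7.7 kcal/mol too large. Read from one member to the other, the barrier in electronic energy above the reactant at its lowest located minimum at ωB97M-V/def2-TZVP//B3LYP-D3(BJ)/def2-SVP in the gas phase of the methoxycarbonyl member lies 4.7 kcal/mol below that of the fluoro member.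

Now let us look at each member's transition state and take the atoms one at a time, beginning with the carbon where the group was changed. Charges are IAO charges and bond orders are Wiberg bond orders in the IAO basis, at B3LYP-D3(BJ)/def2-SVP. How far has Si1-C6 come in each member, how far has Si1-C9 come, and what charge does C9 carry? The two members are about the same in the share of its change in bond order that Si1-C6 has made, the share of its change in bond order that Si1-C9 has made and the charge on C9, all at the transition state. Along the path, the transition state is central in both members.

Now to C6, the carbon with the varied group: the charge on C6 at the transition state of the methoxycarbonyl member, -0.16 e, is more negative than that at the transition state of the fluoro member, 0.18 e. The migrating silicon is the other atom to read: the charge on Si1 at the transition state of the fluoro member, 0.68 e, is more negative than that at the transition state of the methoxycarbonyl member, 0.71 e.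

Where does each step end? Both products carry silicon and the varied group on C6, and C9 now stands in a ring double bond. The reaction energy in electronic energy between the separate, relaxed molecules of the two sides at ωB97M-V/def2-TZVP//B3LYP-D3(BJ)/def2-SVP in the gas phase for the fluoro member, 8.4 kcal/mol, is higher than that for the methoxycarbonyl member, 4.5 kcal/mol. One more pair of barriers closes the comparison: the barrier in electronic energy above the reactant at its lowest located minimum at B3LYP-D3(BJ)/def2-SVP in the gas phase for the methoxycarbonyl member, 16.0 kcal/mol, is lower than that for the fluoro member, 19.8 kcal/mol.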